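What does this bridged adduct become when it gives up dinitrogen, and which bonds change?

Start with the groups at the reacting atoms in `CC[C@@H]1[C@@H]([N+](=O)[O-])[C@@H:1]2[N:5]=[N:6][C@@:2]1(C)[N:4]=[N:8]2>>CC[C@@H]1[C@@H]([N+](=O)[O-])[CH:1]=[N:5][N:6]=[C:2]1C.[N:8]#[N:4]`: C2 carries a methyl group and C1 a hydrogen, while the ring carbon beside C1 bears the nitro group and the ring carbon beside C2 bears the ethyl group.

The step drawn here, read from left to right, is a retro-Diels-Alder loss of dinitrogen from the bridged adduct of an azine and an alkene or allene.

The reactant is one neutral molecule, its nitro group drawn with a positive nitrogen and a negative oxygen. Its two bridgeheads, C1 and C2, are joined by three bridges of two atoms each. Two of these bridges are nitrogen pairs, N5-N6 and N4-N8, each drawn with a double bond, and the third is the pair of substituted carbons. C1 is bonded to N5 and N8, and C2 to N6 and N4. On the product side stand two molecules: dinitrogen and a single ring of six atoms, four carbons and two adjacent nitrogens. Two bonds break, C2-N4 and N8-C1, and nothing then ties N4 and N8 to the carbon frame. Between these two atoms, the double bond of the adduct becomes the triple bond of dinitrogen. In the ring, C1-N5 rises to a double bond and C2-N6 rises to a double bond, while N5-N6 drops to a single bond.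

Everything here is at B3LYP-D3(BJ)/def2-SVP in the gas phase, the geometries and harmonic frequencies too; the two reaction energies told here are taken between the separate, relaxed molecules of the two sides, as the product side's energy less the reactant side's; in this class one molecule becomes two; each species counts as an ideal gas at 1 atm, 298.15 K. For this step the calculation gives a reaction energy of -33.2 kcal/mol in electronic energy and of -48.9 kcal/mol in free energy: its correction is -15.7 kcal/mol. The entropy term alone comes to -13.5 kcal/mol: two molecules move and turn freely where one did, and what was vibration is now free motion; beside the entropy term stands -2.2 kcal/mol of zero-point energy and thermal enthalpy. Class aside, over 8,144 computed steps in which one molecule becomes two, none larger than 24 non-hydrogen atoms, the median of the corrections is -15.1 kcal/mol and four in five fall between -17.1 kcal/mol and -13.3 kcal/mol; where no class is known, take 15.1 kcal/mol off the electronic reaction energy and keep a margin of 2.0 kcal/mol. That margin comes from the steps counted, most of which lose a small molecule, and does not hold for every class: many steps that split a molecule take off about 18 kcal/mol. Counting this class alone, 538 steps give a median correction of -15.3 kcal/mol, four in five between -15.8 kcal/mol and -14.9 kcal/mol; this step's own correction lies inside that range. For a further step of the class: take 15.3 kcal/mol off its electronic reaction energy to obtain the one in free energy; margin 0.5 kcal/mol, that range's farthest reach from its median; neither margin says how accurate a reaction energy is at this level: each measures the spread of the correction. On this step, by the count of molecules alone, -33.2 kcal/mol less 15.1 kcal/mol gives -48.3 kcal/mol, 0.6 kcal/mol from the computed -48.9 kcal/mol: inside the count's margin of 2.0 kcal/mol. By the class's rule the estimate is -33.2 kcal/mol less 15.3 kcal/mol, or -48.5 kcal/mol: a gap of 0.4 kcal/mol to the computed -48.9 kcal/mol, inside that rule's margin of 0.5 kcal/mol; here the class's rule comes nearer.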